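Three bonds change in `Cl[Si:9]Cl.CC(C)[SiH3:2]>>CC(C)[SiH2:2][SiH:9](Cl)Cl`: Si9-Si2 forms, Si9-H2 forms, and Si2-H2 breaks. The step drawn here, read from left to right, is an insertion of a silylene into the Si-H bond of a hydrosilane.

The structures show what has to happen at each silicon atom. In the silylene `Cl[Si:9]Cl`, Si9 is bonded to two chlorine atoms and to nothing else. In the hydrosilane `CC(C)[SiH3:2]`, Si2 is bonded to the central carbon of an isopropyl group and to three hydrogens, H2 among them. In `CC(C)[SiH2:2][SiH:9](Cl)Cl`, Si9 has four neighbours: the two chlorine atoms, the former H2 and Si2. Si2 keeps its carbon and two of its hydrogens.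

The saddle point and the minima on both sides were optimised at B3LYP-D3(BJ)/def2-SVP, and every other level named below is a single point on those structures. How high does the saddle point lie, and what does each of the other levels do to that number? What reaction energy does each level give? For the energies, unless something else is named, barriers are counted from the separated molecules and given in electronic energy, in the gas phase, at B3LYP-D3(BJ)/def2-SVP.

Take the shifts first. The first single point changes the basis set alone: with B3LYP-D3(BJ)/def2-SVP as the reference, B3LYP-D3(BJ)/def2-TZVP//B3LYP-D3(BJ)/def2-SVP moves the barrier, counted from the separated molecules, by no more than 0.5 kcal/mol, in electronic energy in the gas phase: the two values count as about the same. The second keeps that basis set and changes the density functional: with B3LYP-D3(BJ)/def2-SVP as the reference, ωB97M-V/def2-TZVP//B3LYP-D3(BJ)/def2-SVP moves the barrier, counted from the separated molecules, by no more than 0.2 kcal/mol, in electronic energy in the gas phase: the two values count as about the same. Two further single points share another density functional, each on its own basis set. On the first of these, with B3LYP-D3(BJ)/def2-SVP as the reference, ωB97X-D/6-311+G(d,p)//B3LYP-D3(BJ)/def2-SVP moves the barrier, counted from the separated molecules, by no more than 0.6 kcal/mol, in electronic energy in the gas phase: the two values count as about the same. On the second, with B3LYP-D3(BJ)/def2-SVP as the reference, ωB97X-D/def2-TZVP//B3LYP-D3(BJ)/def2-SVP gives a barrier, counted from the separated molecules, that is 1.2 kcal/mol lower, in electronic energy in the gas phase.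

How high, then, is the saddle point at each level? One set of structures, the saddle point and the minima on both sides as optimised at B3LYP-D3(BJ)/def2-SVP, gives a barrier in electronic energy above the separated molecules in the gas phase of 14.4 kcal/mol at B3LYP-D3(BJ)/def2-SVP, 13.9 kcal/mol at B3LYP-D3(BJ)/def2-TZVP, 14.6 kcal/mol at ωB97M-V/def2-TZVP, 13.8 kcal/mol at ωB97X-D/6-311+G(d,p) and 13.2 kcal/mol at ωB97X-D/def2-TZVP.

What separates the two ends of the step, the reactants and `CC(C)[SiH2][SiH](Cl)Cl`? The calculation gives a -35.5 kcal/mol reaction energy at B3LYP-D3(BJ)/def2-SVP in the gas phase, in electronic energy, between the separate, relaxed molecules of the two sides. Next comes a -33.9 kcal/mol reaction energy at B3LYP-D3(BJ)/def2-TZVP//B3LYP-D3(BJ)/def2-SVP in the gas phase, in electronic energy, between the separate, relaxed molecules of the two sides. The single point after it yields a -32.6 kcal/mol reaction energy at ωB97M-V/def2-TZVP//B3LYP-D3(BJ)/def2-SVP in the gas phase, in electronic energy, between the separate, relaxed molecules of the two sides. The remaining two are a -37.0 kcal/mol reaction energy at ωB97X-D/6-311+G(d,p)//B3LYP-D3(BJ)/def2-SVP in the gas phase, in electronic energy, between the separate, relaxed molecules of the two sides and a -36.2 kcal/mol reaction energy at ωB97X-D/def2-TZVP//B3LYP-D3(BJ)/def2-SVP in the gas phase, in electronic energy, between the separate, relaxed molecules of the two sides.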